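`C[C:8](=[O:3])[CH:10]=[C:1]=[O:6].COC[C:4]#[CH:9]`

C8 carries a methyl group and the carbonyl oxygen O3, and it is joined to C10, a carbon with one hydrogen. C10 is bonded to the ketene carbon C1, which holds O6 by a double bond. In the alkyne, C4 bears the methoxymethyl group and C9 is the terminal carbon with its hydrogen. The step as drawn is `C[C:8](=[O:3])[CH:10]=[C:1]=[O:6].COC[C:4]#[CH:9]>>COC[c:4]1[o:3][c:8](C)[cH:10][c:1](=[O:6])[cH:9]1`. The step drawn here, read from left to right, is a [4+2] cycloaddition of an alpha-oxoketene with an alkyne to a 4H-pyran-4-one. Two bonds form, O3-C4 and C1-C9. The drawn product holds a six-membered ring.

The forecaster reasoned that an alkyne would be a poorer partner than an alkene. It argued that the methoxymethyl group on C4 would donate only weakly, and it concluded that the barrier should reflect both. The forecaster pictured C1 as the electrophilic site. It thought C9 the more nucleophilic end of the alkyne because C4 should carry positive character better. It reasoned that C1-C9 should change before O3-C4, and it pictured O3 swinging in on C4 only once charge had built up there. The transition state should be central. The forecaster inferred a path in two stages through one saddle, since the oxygen closure should trail so far behind.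

Unless something else is named, an energy here is an electronic energy at B3LYP-D3(BJ)/def2-SVP in the gas phase, and a barrier is counted from the complex of the two partners. Bond orders are Wiberg bond orders in the IAO basis and charges are IAO charges. The pairs to watch are O3-C4 and C1-C9, and in the calculation at 1% of the stretch of the path in which the bonds change the electronic energy at B3LYP-D3(BJ)/def2-SVP in the gas phase is 11.3 kcal/mol above the complex of the two partners, with O3-C4 at 2.48 Å (bond order 0.03), C1-C9 at 2.47 Å (0.08).

Where does the transition state lie? The transition state lies at 32% of the stretch of the path in which the bonds change. The blind forecast that the transition state would be central does not hold: judged by how far the bond changes have come at the transition state, 24% on average (under 40% early, over 60% late), the transition state is early; the per cent of the stretch says where it lies on the way, which is another measure.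

How high is this saddle? The calculation gives a barrier of 24.3 kcal/mol in electronic energy above the complex of the two partners at ωB97M-V/def2-TZVP//B3LYP-D3(BJ)/def2-SVP in the gas phase. On the path itself, the saddle has a barrier of 17.6 kcal/mol in electronic energy above the complex of the two partners at B3LYP-D3(BJ)/def2-SVP in the gas phase. The blind forecast of 23.0 kcal/mol for the barrier in electronic energy above the complex of the two partners at B3LYP-D3(BJ)/def2-SVP in the gas phase came out 5.4 kcal/mol too high.

Do C1-C9 and O3-C4 change together or one after the other? The blind forecast that C1-C9 would change before O3-C4 along the path holds: along the path C1-C9 changes before O3-C4. In the calculation, C1-C9 is half changed at 43% of the stretch of the path in which the bonds change, while O3-C4 is half changed at 61% of that stretch.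

How many stages does the path run in? The blind forecast that the path would run in two stages does not hold: along the path the bonds change in one stage.

For O3-C4 and C1-C9 the path then shows that at 98% of the stretch of the path in which the bonds change the electronic energy at B3LYP-D3(BJ)/def2-SVP in the gas phase is 37.7 kcal/mol below the complex of the two partners, with O3-C4 at 1.48 Å (bond order 0.97), C1-C9 at 1.50 Å (1.03). At 98% of that stretch the path is not yet at its end: the energy there lies 22.1 kcal/mol above the minimum at the product end of the path. The step has a -59.8 kcal/mol reaction energy in electronic energy between the minima at the two ends of the path at B3LYP-D3(BJ)/def2-SVP in the gas phase.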